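The forecaster could see the structures, the bonds that change, the level and the medium, while every number of the calculation stayed hidden from it. The reaction as drawn is `C[Si](C)(C)[CH:1]=[N+:6]=[N-:9].COC(=O)C[C:4]#[CH:5]>>COC(=O)C[C:4]1=[CH:5][C@H:1]([Si](C)(C)C)[N:6]=[N:9]1`. As drawn, from left to right, this step is a 1,3-dipolar cycloaddition of a diazo compound to an alkyne. Partner A is `C[Si](C)(C)[CH:1]=[N+:6]=[N-:9]`, which bears C1, N6 and N9, and partner B is `[CH:5]#[C:4]CC(=O)OC`, which bears C4 and C5.

In the drawing, C1 carries one hydrogen and the trimethylsilyl group, and it is joined to N6, which is joined in turn to the terminal N9. C5 is the terminal alkyne carbon, and C4 carries the methylene that leads to the ester group. The product is a five-membered ring of C1, N6, N9, C4 and C5. C1-C5 and N9-C4 are the new bonds that close it, and C1-N6 drops to a single bond. C5-C4 is drawn triple on the left and double on the right.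

The forecaster reasoned that the carbon end of the diazo group would be the nucleophilic end. It thought that the trimethylsilyl group would strengthen the carbon-to-carbon interaction. The forecaster judged the ester group to be insulated by the methylene, and it reasoned that the alkyne would behave as an unactivated terminal alkyne. The forecaster argued that alkynes would be poorer partners than activated alkenes. It also assumed that bringing two molecules together would add an entropic cost. The forecaster concluded that the free-energy barrier would carry both burdens. It expected C1-C5 to be the more advanced of the new bonds, and it expected N9-C4 to trail. The forecaster inferred that both distances would remain remote from their final values. It concluded that the structure should resemble the separated reactants, and it expected an early transition state.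

For the energies, unless something else is named, barriers are counted from the separated molecules and given in free energy (harmonic, 1 atm), in the gas phase, at ωB97M-V/def2-TZVP//B3LYP-D3(BJ)/def2-SVP. For this step the calculation gives a 30.4 kcal/mol barrier above the separated molecules, in free energy (harmonic, 1 atm) at ωB97M-V/def2-TZVP//B3LYP-D3(BJ)/def2-SVP in the gas phase. The blind forecast of 27.0 kcal/mol for the barrier in free energy (harmonic, 1 atm) above the separated molecules at ωB97M-V/def2-TZVP//B3LYP-D3(BJ)/def2-SVP in the gas phase turned out 3.4 kcal/mol too low. The step as drawn carries a -41.5 kcal/mol reaction energy between the separate, relaxed molecules of the two sides, in free energy (harmonic, 1 atm) at ωB97M-V/def2-TZVP//B3LYP-D3(BJ)/def2-SVP in the gas phase.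

What lies between the two ends of the reaction? The path has a single stage, and at its transition state the reacting atoms form a ring of five atoms. The optimised structure has C1-C5 measuring 2.21 Å at the transition state, and the forecast of 2.25 Å for C1-C5 turned out 0.04 Å too long, which counts as a hit. At the other end of the ring stands N9-C4 measuring 2.30 Å. The forecast of 2.60 Å for N9-C4 turned out 0.30 Å too long. In the ring itself the two new bonds come to C1-C5 measuring 1.46 Å at the product end of the path and N9-C4 measuring 1.40 Å.

Distances are one measure of the saddle point, and electron counts are another. For these, bond orders are Wiberg bond orders in the IAO basis and charges are IAO charges, at B3LYP-D3(BJ)/def2-SVP. The new bonds carry a bond order of 0.34 for C1-C5 at the transition state and a bond order of 0.26 for N9-C4. Among the bonds present from the start, the computed structure has a bond order of 1.34 for C1-N6, a bond order of 2.54 for C5-C4 and a bond order of 2.25 for N6-N9. On the diazo carbon the calculation has -0.54 e on C1 at the reactant end of the path beside -0.40 e on C1 at the transition state. Between the molecules, partner A has given up 0.10 e of charge at the transition state, and partner B has taken up 0.10 e of charge at the transition state.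

How far has the ring closure come? C1-C5 has made 30% of its change in bond order at the transition state, and N9-C4 has made 22% of its change in bond order. On average the two forming bonds stand at 26% of their change in bond order, with a synchronicity of 0.84 at the transition state. As for the place of this saddle point along the path, the blind forecast that the transition state would be early holds: the transition state is early.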